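Which bonds have to be made and broken, by atom label, in `CC(C)O[C:8](=[O:10])[CH:3]=[C:4]=[O:9].[CH2:1]=[O:6]>>CC(C)O[C:8]1=[CH:3][C:4](=[O:9])[O:6][CH2:1][O:10]1`?

As drawn, from left to right, this step is a [4+2] cycloaddition of an alpha-oxoketene with a carbonyl compound to a 1,3-dioxin-4-one.

Two bonds form: O10-C1 and C4-O6. No bond breaks outright. C1-O6, O10-C8 and C3-C4 each drop to a single bond, and C8-C3 rises to a double bond.

What is the molecule on the left that carries the longer chain? It is an isopropyl ester. Its ester carbon C8 bears the carbonyl oxygen O10 and the isopropoxy group, and it is bonded to C3. C3 bears one hydrogen and is double-bonded to C4, and C4 is double-bonded to O9.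

What is its partner? It is formaldehyde, whose carbon C1 bears two hydrogens and is double-bonded to O6.

Which atoms meet? O10, C8, C3 and C4 make up a chain of four atoms, and the two ends of that chain receive the new bonds from C1 and O6.

What stands on the right? The product is one molecule, with a six-membered ring of four carbons and two oxygens. In that ring, C1 is a methylene group between O6 and O10, C4 is a carbonyl carbon double-bonded to O9, and C8 bears the isopropoxy group.

A reaction energy is the difference between the separate, relaxed molecules of the two sides; electronic energies in the gas phase are used throughout; both levels are run on one set of geometries, from B3LYP-D3(BJ)/def2-SVP.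

This step's reaction energy is -24.0 kcal/mol at B3LYP-D3(BJ)/def2-SVP and -18.2 kcal/mol at B3LYP-D3(BJ)/def2-TZVP: the reaction energy shifts by +5.8 kcal/mol.

Among the 473 steps counted for this class, the shift has a median of +7.6 kcal/mol, eight of ten from +6.4 kcal/mol to +9.2 kcal/mol; among those counted, this step lies under that span.

Given a further step of the class, its reaction energy at B3LYP-D3(BJ)/def2-SVP plus 7.6 kcal/mol stands for the one at B3LYP-D3(BJ)/def2-TZVP; 1.6 kcal/mol is the margin, as far as that span reaches from the median; it is the shift's spread that the margin measures: how near either level comes to the true value is another matter.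

For this step the rule yields -24.0 kcal/mol plus 7.6 kcal/mol, that is -16.4 kcal/mol, against -18.2 kcal/mol at B3LYP-D3(BJ)/def2-TZVP; the two values lie 1.8 kcal/mol apart, outside the margin.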